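The groups on and next to the reacting atoms can be read off the reaction as drawn: `[CH:7]#[N+:6][S-:3].C[C:4](c1cccnc1)=[CH2:5]>>C[C@:4]1(c2cccnc2)[CH:7]=[N:6][S:3][CH2:5]1`. As drawn, from left to right, this step is a 1,3-dipolar cycloaddition of a nitrile sulfide to an alkene.

What does the three-atom partner bring? It is an open chain of S3, N6 and C7. C7 carries one hydrogen and is joined to N6 by a triple bond. N6 bears a formal positive charge and is also bonded to S3. S3 bears a formal negative charge and is the terminal atom of the chain. Neither end of this molecule carries a carbon group.

What does the alkene bring? Its double bond joins C4 and C5. C5 is a methylene end with two hydrogens. C4 bears no hydrogen and carries two groups: a methyl group and a pyridine ring, bound through the ring carbon beta to the ring nitrogen. That six-membered ring lies next to the double bond, and none of its atoms appears among the bonds that change.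

Which bonds change? Two bonds form, both between the two molecules. C7-C4 joins the carbon end of the chain to the substituted alkene carbon. S3-C5 joins the sulfur end of the chain to the methylene end. C7-N6 drops from a triple to a double bond, and C4-C5 drops to a single bond.

What is new in the product? A five-membered ring closes through C4, C7, N6, S3 and C5, with a carbon-nitrogen double bond inside it and no formal charges. C4 now bears four carbon substituents and is drawn as a stereocentre of one configuration.

Geometries from B3LYP-D3(BJ)/def2-SVP; on them electronic energies in the gas phase, barriers from the separated molecules. -8.6 kcal/mol: by so much this step's barrier moves from B3LYP/def2-SVP, 13.2 kcal/mol, to B3LYP-D3(BJ)/def2-SVP, 4.6 kcal/mol. In its class, 453 steps computed alike, the same change comes to -9.6 kcal/mol in the median and to between -11.5 kcal/mol and -7.5 kcal/mol in eight of ten: this step lies inside that span. The barrier at B3LYP/def2-SVP with the class's median added came within 2.1 kcal/mol of the barrier at B3LYP-D3(BJ)/def2-SVP in eight of ten or more of these steps: allow for as much on a next step of the class. This step's own sum, 3.6 kcal/mol, misses its barrier at B3LYP-D3(BJ)/def2-SVP by 1.0 kcal/mol: within the allowance.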